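`c1ccc([N+:5](=[CH2:7])[O-:3])cc1.C[C:8](C)=[CH2:9]`

A phenyl ring sits on N5 and two methyl groups sit on C8, as drawn: `c1ccc([N+:5](=[CH2:7])[O-:3])cc1.C[C:8](C)=[CH2:9]>>C[C:8]1(C)[O:3][N:5](c2ccccc2)[CH2:7][CH2:9]1`. N5 carries the positive charge and O3 the negative one. C7 is a bare methylene end, double-bonded to N5. C9 is the other methylene end, double-bonded to C8. C7-C9 forms. O3-C8 forms. C7-N5 drops to a single bond, and so does C9-C8. The product holds a five-membered ring.

The step drawn here, read from left to right, is a 1,3-dipolar cycloaddition of a nitrone to an alkene.

What should the barrier be from the structures alone? The forecaster reasoned that the phenyl group would spread the dipole and push the barrier up. It thought the two methyl groups on C8 would add resistance at O3. It thought they would push electron density toward the nitrone carbon. It judged that the electronic push of the alkene would be weak. From these effects the forecaster inferred a figure for the barrier.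

And what should the reaction energy be? The forecaster reasoned that two sigma bonds would replace two pi bonds. It expected the step to release energy. It thought the lost conjugation between nitrone and phenyl ring would trim that release, and it thought the quaternary carbon at C8 would trim it too.

Now I turn to the calculation. I fix the ground first: unless the sentence names something else, read every energy as electronic energy at ωB97M-V/def2-TZVP on geometries from B3LYP-D3(BJ)/def2-SVP in the gas phase and every barrier as measured from the separated molecules.

I start from the bare climb, and the calculation gives a 9.3 kcal/mol barrier above the separated molecules, in electronic energy at ωB97M-V/def2-TZVP//B3LYP-D3(BJ)/def2-SVP in the gas phase. The blind forecast of 15.0 kcal/mol for the barrier in electronic energy above the separated molecules at ωB97M-V/def2-TZVP//B3LYP-D3(BJ)/def2-SVP in the gas phase was 5.7 kcal/mol too high.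

With zero-point energy I reach a 10.8 kcal/mol barrier above the separated molecules, in electronic energy with zero-point energy at ωB97M-V/def2-TZVP//B3LYP-D3(BJ)/def2-SVP in the gas phase. Enthalpy is next, and I write down a 10.2 kcal/mol barrier above the separated molecules, in enthalpy at ωB97M-V/def2-TZVP//B3LYP-D3(BJ)/def2-SVP in the gas phase. Free energy comes now, with a 23.0 kcal/mol barrier above the separated molecules, in free energy (harmonic, 1 atm) at ωB97M-V/def2-TZVP//B3LYP-D3(BJ)/def2-SVP in the gas phase.

The low modes need a word. The treatment after Grimme gives each vibration an entropy between that of a harmonic oscillator and that of a free rotor, closer to the rotor the softer the vibration, while zero-point energy and enthalpy stay harmonic. That treatment brings a 23.7 kcal/mol barrier above the separated molecules, in free energy (low modes after Grimme, 1 atm) at ωB97M-V/def2-TZVP//B3LYP-D3(BJ)/def2-SVP in the gas phase.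

The standard state is my last choice. I note a 21.1 kcal/mol barrier above the separated molecules, in free energy (harmonic, 1 M) at ωB97M-V/def2-TZVP//B3LYP-D3(BJ)/def2-SVP in the gas phase. Beside it I place a 21.9 kcal/mol barrier above the separated molecules, in free energy (low modes after Grimme, 1 M) at ωB97M-V/def2-TZVP//B3LYP-D3(BJ)/def2-SVP in the gas phase.

Now I follow the step to its end. The path closes on a -34.9 kcal/mol reaction energy between the minima at the two ends of the path, in electronic energy at ωB97M-V/def2-TZVP//B3LYP-D3(BJ)/def2-SVP in the gas phase. The minima show a -30.8 kcal/mol reaction energy between the minima at the two ends of the path, in electronic energy at B3LYP-D3(BJ)/def2-SVP in the gas phase. The step delivers a -41.0 kcal/mol reaction energy between the separate, relaxed molecules of the two sides, in electronic energy at ωB97M-V/def2-TZVP//B3LYP-D3(BJ)/def2-SVP in the gas phase. The blind forecast of -30.0 kcal/mol for the reaction energy in electronic energy between the separate, relaxed molecules of the two sides at ωB97M-V/def2-TZVP//B3LYP-D3(BJ)/def2-SVP in the gas phase was 11.0 kcal/mol too high.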